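Both reactions join the nitrile ylide `C#[N+][CH2-]` to a terminal alkene whose internal carbon carries a carbonyl group. The trifluoroacetyl member runs as `[CH:1]#[N+:7][CH2-:5].O=C(C(F)(F)F)[CH:8]=[CH2:3]>>O=C(C(F)(F)F)[C@@H:8]1[CH:1]=[N:7][CH2:5][CH2:3]1`, and the methoxycarbonyl member runs as `[CH:1]#[N+:7][CH2-:5].COC(=O)[CH:8]=[CH2:3]>>COC(=O)[C@@H:8]1[CH:1]=[N:7][CH2:5][CH2:3]1`. Two bonds form, C1-C8 and C5-C3, the triple bond C1-N7 drops to a double bond, and the double bond C8-C3 drops to a single bond. The product is a five-membered ring with one nitrogen in it. The one change sits directly on C8, an atom that takes up a new bond: the carbonyl carbon attached there bears a trifluoromethyl group in one member and a methoxy group in the other. C3, the terminal alkene carbon, is the neighbour of that position.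

The forecaster reasoned that the barrier would depend mainly on how low the empty orbital of the alkene would lie. It also reasoned that the group would have to stabilise negative charge developing on C8. The forecaster judged that the ester oxygen would feed a lone pair back into its carbonyl. It thought the ketone carbonyl more electrophilic, and it reasoned that the three fluorines would pull further through induction. The trifluoroacetyl alkene should therefore have the lower-lying empty orbital and the stronger interaction with the filled orbital of the ylide. The forecaster expected the trifluoroacetyl member to have the lower barrier, and it put a figure on the gap.

Throughout, the level is ωB97M-V/def2-TZVP//B3LYP-D3(BJ)/def2-SVP in the gas phase, the energies are given in electronic energy and a barrier is counted from the separated molecules, unless something else is named. Turning to the order of the two members, the blind forecast that the trifluoroacetyl member would have the lower barrier holds: the barrier in electronic energy above the separated molecules at ωB97M-V/def2-TZVP//B3LYP-D3(BJ)/def2-SVP in the gas phase for the trifluoroacetyl member, -2.6 kcal/mol, is lower than that for the methoxycarbonyl member, 1.8 kcal/mol. In the calculation, the barrier in electronic energy above the separated molecules at ωB97M-V/def2-TZVP//B3LYP-D3(BJ)/def2-SVP in the gas phase of the trifluoroacetyl member lies 4.4 kcal/mol below that of the methoxycarbonyl member. The blind forecast of 4.0 kcal/mol for the gap by which the trifluoroacetyl member would lie below the other, both barriers taken in electronic energy above the separated molecules at ωB97M-V/def2-TZVP//B3LYP-D3(BJ)/def2-SVP in the gas phase, came out 0.4 kcal/mol too small, which counts as a hit.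

The next place to look is the transition state of each member. The trifluoroacetyl member has an s-cis transition state, with the carbonyl oxygen on the same side of its bond to C8 as the double bond C8-C3. The transition state of the methoxycarbonyl member is s-cis as well. For the bonds and atoms at these points, the charges are IAO charges and the bond orders are of Wiberg's kind, in the IAO basis, at B3LYP-D3(BJ)/def2-SVP. On their position along the path, the transition state is early in both members. The two forming bonds C1-C8 and C5-C3 come next, taken as a pair: the synchronicity at the transition state of the methoxycarbonyl member, 0.82, is larger than that at the transition state of the trifluoroacetyl member, 0.66. The two members are about the same in the mean share of their change in bond order that the two forming bonds have made, the charge on C1, the charge on C5 and the charge on C8, all at the transition state. At C3, the methoxycarbonyl member shows -0.28 e on C3 at the transition state of the methoxycarbonyl member, and the trifluoroacetyl member shows -0.26 e on C3 at the transition state of the trifluoroacetyl member.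

At the far end of the step, with the ring closed, the reaction energy in electronic energy between the separate, relaxed molecules of the two sides at ωB97M-V/def2-TZVP//B3LYP-D3(BJ)/def2-SVP in the gas phase for the methoxycarbonyl member, -75.6 kcal/mol, and that for the trifluoroacetyl member, -74.9 kcal/mol, are about the same. Back at the transition state, on the energies of the level used for the geometries, the barrier in electronic energy above the separated molecules at B3LYP-D3(BJ)/def2-SVP in the gas phase for the trifluoroacetyl member, -5.9 kcal/mol, is lower than that for the methoxycarbonyl member, -0.7 kcal/mol.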